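Question: in the step `C[Si](C)(C)O/[C:6](=[CH:1]/[CH:5]=[N:9]/C)[CH3:3]>>C[Si](C)(C)O[C:6](/[CH:1]=[CH:5]\[NH:9]C)=[CH2:3]`, which bonds change between the named atoms, and what barrier does the calculation give for it?

C6 carries a trimethylsilyloxy group and the methyl carbon C3, and H3 is one of the three hydrogens on C3. C6 is double-bonded to C1. C1 and C5 each bear one hydrogen and are joined by a single bond, and C5 is double-bonded to N9, which carries a methyl group. As drawn, from left to right, this step is a [1,5] sigmatropic shift of hydrogen from a methyl group, cis to the imine carbon and facing the lone pair of nitrogen, to the nitrogen of a 1-azadiene, giving a dienamine. The H3-C3 bond breaks and the H3-N9 bond forms in the same step. C3-C6 rises to a double bond, and C1-C5 rises to a double bond. C6-C1 drops to a single bond, and C5-N9 drops to a single bond. In the product `[CH2:3]=[C:6](/[CH:1]=[CH:5]\[NH:9]C)O[Si](C)(C)C`, C3 is a methylene end with two hydrogens, and N9 bears the former H3 beside its methyl group.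

Barriers from the reactant at its lowest located minimum, in electronic energy, in the gas phase, on geometries optimised at B3LYP-D3(BJ)/def2-SVP. At B3LYP-D3(BJ)/def2-SVP this step's barrier is 25.0 kcal/mol, at ωB97M-V/def2-TZVP 28.0 kcal/mol: a move by +3.0 kcal/mol. The median move among 193 steps of its class computed alike is +4.1 kcal/mol; the middle eight tenths reach from +3.4 kcal/mol to +4.7 kcal/mol: this step lies under the lower end of that span. What carries over to a next step computed alike is the barrier at B3LYP-D3(BJ)/def2-SVP plus the class's median, with an allowance of 0.7 kcal/mol, as an estimate of the barrier at ωB97M-V/def2-TZVP: eight of ten or more of the counted steps lay inside. This step's own barriers, 25.0 kcal/mol at B3LYP-D3(BJ)/def2-SVP and 28.0 kcal/mol at ωB97M-V/def2-TZVP, differ by 3.0 kcal/mol; the class's median added gives a sum of 29.1 kcal/mol, 1.1 kcal/mol away: outside the allowance. This step is itself among the 193 steps counted.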